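The forecaster could see the structures, the bonds that change, the level and the medium, and it could see no number of the calculation. The reaction as drawn is `C[S@:9](=O)[O:5][CH2:1][C:4](c1cccc(C#N)c1)=[CH2:7]>>C[S@@:9](=O)([CH2:7][C:4](c1cccc(C#N)c1)=[CH2:1])=[O:5]`. As drawn, from left to right, this step is a [2,3] rearrangement of an allyl sulfinate to an allyl sulfone. In the reactant, S9 bears a methyl group, a doubly bonded oxygen and O5. O5 is joined to C1, and C1 is joined to C4. C4 carries a benzene ring with a cyano group in the meta position, and C4 is doubly bonded to the methylene end C7. The drawing of the product requires these changes: C7-S9 forms, C1-O5 breaks, C7-C4 drops to a single bond, C4-C1 rises to a double bond and O5-S9 rises to a double bond. At the transition state the reacting atoms C1, O5, S9, C7 and C4 form a ring of five atoms. Three questions stand open at this point: how high the barrier is, how long the two bonds marked as forming and breaking are at the transition state, and where that point lies on the path.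

The forecaster judged the methyl group on sulfur to be a spectator. The forecaster thought the aryl ring would stabilise both ends about equally, and it reasoned that the ring would do little to the barrier. To the forecaster the cyano group was too remote to do more than pull mildly. The forecaster pictured the sulfur lone pair reaching C7 roughly perpendicular to the alkene plane. The forecaster reasoned that this demand on the cyclic arrangement should supply the cost of the climb. The forecaster expected the step to be strongly exothermic, since a robust carbon-sulfur bond would replace a weak link to oxygen. It reasoned that such a step would have an early transition state. The forecaster expected the breaking C1-O5 to be stretched well beyond its equilibrium length. The forecaster expected the forming C7-S9 to be long and loose.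

The energies come next. What follows is electronic energy at ωB97M-V/def2-TZVP on geometries from B3LYP-D3(BJ)/def2-SVP in the gas phase wherever nothing else is named, with each barrier counted from the reactant at its lowest located minimum. The balance of the whole step comes out as a reaction energy of -11.5 kcal/mol in electronic energy between the separate, relaxed molecules of the two sides at ωB97M-V/def2-TZVP//B3LYP-D3(BJ)/def2-SVP in the gas phase. The climb from the reactant to the saddle point amounts to a barrier of 35.7 kcal/mol in electronic energy above the reactant at its lowest located minimum at ωB97M-V/def2-TZVP//B3LYP-D3(BJ)/def2-SVP in the gas phase. The blind forecast of 28.0 kcal/mol for the barrier in electronic energy above the reactant at its lowest located minimum at ωB97M-V/def2-TZVP//B3LYP-D3(BJ)/def2-SVP in the gas phase was 7.7 kcal/mol too low.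

The geometry of the saddle point answers the second question, and the bond that breaks is the place to start. The optimised reactant has C1-O5 at 1.43 Å at the reactant end of the path, and the saddle point has C1-O5 at 2.06 Å at the transition state. The forecast of 2.05 Å for C1-O5 was 0.01 Å too short, which counts as a hit. The bond that forms comes next. The optimised product has C7-S9 at 1.84 Å at the product end of the path, and the saddle point has C7-S9 at 2.53 Å at the transition state. The forecast of 2.45 Å for C7-S9 was 0.08 Å too short, which counts as a hit.

The third question needs the electronic structure of the saddle point. The charges are IAO charges and the bond orders are of Wiberg's kind, in the IAO basis, at B3LYP-D3(BJ)/def2-SVP. Along the path, O5 carries a charge of -0.57 e on O5 at the reactant end of the path and then a charge of -0.75 e on O5 at the transition state. S9 carries a charge of 1.24 e on S9 at the reactant end of the path and then a charge of 1.44 e on S9 at the transition state. The two bonds named in the drawing stand at a bond order of 0.37 for C1-O5 and a bond order of 0.23 for C7-S9. The three remaining bonds of the ring show a bond order of 1.38 for C4-C1, a bond order of 1.46 for C7-C4 and a bond order of 1.01 for O5-S9. Set against the two ends of the path, C1-O5 has covered 61% of the way to its product bond order, and C7-S9 has covered 30% of the way to its product bond order. On average the two forming and breaking bonds stand at 46% of their change in bond order, and the calculation assigns a synchronicity of 0.67 at the transition state. The path runs in one stage, and along the path C1-O5 changes before C7-S9. C1-O5 is further along than C7-S9 at the transition state. As to the place of the saddle point on the path, the blind forecast that the transition state would be early does not hold: the transition state is central.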